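`c1ccc([C:5]#[N+:2][CH2-:7])cc1.N#CC[CH:3]=[CH2:9]`

Between our two reactions there is one change: the group on C5. In one member it is hydrogen, in the other phenyl, and the rest of the drawing stays as it is. Let us put the phenyl member on the board, `c1ccc([C:5]#[N+:2][CH2-:7])cc1.N#CC[CH:3]=[CH2:9]>>N#CC[C@@H:3]1[C:5](c2ccccc2)=[N:2][CH2:7][CH2:9]1`, and beside it the hydrogen member, `[CH:5]#[N+:2][CH2-:7].N#CC[CH:3]=[CH2:9]>>N#CC[C@H:3]1[CH:5]=[N:2][CH2:7][CH2:9]1`.

Read along the labels of `c1ccc([C:5]#[N+:2][CH2-:7])cc1`: C5 is bonded to N2, and N2 to the methylene end, C7. The other reactant, `[CH2:9]=[CH:3]CC#N`, is common to both members; its alkene carbons are C3 and C9, and C3 carries a cyanomethyl group. Two bonds form, C5-C3 and C7-C9, while C5-N2 drops from a triple to a double bond and C3-C9 drops to a single bond. The atoms C5, N2, C7, C9 and C3 end up in one ring, as we see in `N#CC[C@H]1CCN=C1c1ccccc1`.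

The varied group, then, stands on an atom that gains a bond in this step. What does replacing hydrogen with phenyl on that atom do to the barrier? What does it do at the transition state, bond by bond? And where does the step end?

We need energies now, and here the level is ωB97M-V/def2-TZVP//B3LYP-D3(BJ)/def2-SVP in the gas phase, energies are told in electronic energy and a barrier is measured from the separated molecules, save where something else is named. In the calculation, going from the hydrogen member to the phenyl member lowers the barrier in electronic energy above the separated molecules at ωB97M-V/def2-TZVP//B3LYP-D3(BJ)/def2-SVP in the gas phase by 1.7 kcal/mol, from 5.0 kcal/mol to 3.3 kcal/mol.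

Now we turn to the transition states, and by bond order is meant the Wiberg bond order in the IAO basis, at B3LYP-D3(BJ)/def2-SVP. The group stands on C5. The bond to ask about next is C5-C3, and beside it we keep C7-C9, the new bond at the methylene end. Which of these two has come further in the hydrogen member? At the transition state of the hydrogen member, C7-C9 and C5-C3 are about equally far along. And with phenyl on C5? At the transition state of the phenyl member, C7-C9 and C5-C3 are about equally far along.

We set the two members side by side. The two members are about the same in the mean share of their change in bond order that the two forming bonds have made, the share of its change in bond order that C5-C3 has made, the share of its change in bond order that C7-C9 has made and the synchronicity, all at the transition state. Where do these saddle points stand on the path? The transition state is early in both members.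

Now the other end of the path, with the ring closed in each member. The calculation finds that the reaction energy in electronic energy between the separate, relaxed molecules of the two sides at ωB97M-V/def2-TZVP//B3LYP-D3(BJ)/def2-SVP in the gas phase for the hydrogen member, -76.2 kcal/mol, is higher than that for the phenyl member, -78.5 kcal/mol.

One more question for the board: what do the two barriers look like at the level of the geometry optimisation? In the calculation, the barrier in electronic energy above the separated molecules at B3LYP-D3(BJ)/def2-SVP in the gas phase for the phenyl member, 0.2 kcal/mol, is lower than that for the hydrogen member, 2.4 kcal/mol.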